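The forecaster pictured the step as a shift of the methoxy group over a unit of three carbon atoms. In the reactant `C=[C:2]([O:5]C)/[CH:7]=[CH:6]/N` the oxygen O5 is bonded to C2, C2 is bonded to C7 by a single bond, and C7 is bonded to C6 by a double bond, with the amino group on C6. In the product `C=[C:2]=[CH:7][C@H:6](N)[O:5]C` O5 is bonded to C6, which carries the amino group as well. Between the two pictures C2-O5 breaks and C6-O5 forms. C7-C6 drops to a single bond, and C2-C7 rises to a double bond. The four labelled atoms C2, C7, C6 and O5 make up the ring of the transition state.

The forecaster reasoned that a shift of this kind could draw no help from orbital symmetry. It reasoned that the oxygen would therefore be held only weakly by both carbon termini in a four-centre arrangement. The forecaster thought that the amino group and the enol ether would let the carbon unit carry positive charge, while the oxygen would carry negative charge. This charge separation was expected to bring the barrier down. The forecaster argued that the gas phase would give such charges no support, so that the barrier should remain high. Both partial bonds to oxygen were expected to be long, and the breaking one was expected to be slightly the longer of the two. Overall the forecaster judged that the transition state would be central.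

Now the geometry of the saddle point. The calculation gives lengths of 2.07 Å for C6-O5 and 2.00 Å for C2-O5 at the transition state. The guess that the breaking bond would be the longer of the two does not hold. To say how far each bond has changed, a definition is needed: by bond order is meant the Wiberg bond order in the IAO basis, by charge the IAO charge, at B3LYP-D3(BJ)/def2-SVP on the data set's geometries. The calculation then gives a bond order of 0.35 for C6-O5 at the transition state and a bond order of 0.38 for C2-O5. The carbon skeleton shows a bond order of 1.18 for C7-C6 and a bond order of 1.56 for C2-C7. On how far each bond to oxygen has come: C6-O5 stands at 37% of its change in bond order, and C2-O5 stands at 62% of its change in bond order. For the pair, on average the two forming and breaking bonds stand at 50% of their change in bond order. The calculation also gives a synchronicity of 0.75 at the transition state. The charges found are -0.51 e on O5 at the transition state, 0.14 e on C6 and 0.18 e on C2.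

The remaining question is how high the saddle point stands. A convention holds for the energies: what follows is electronic energy at B3LYP-D3/TZVP in the gas phase wherever nothing else is named, with each barrier counted from the reactant as the data set optimised it on its own. The energies are the RGD1 data set's own, at B3LYP-D3/TZVP; the set assigned the saddle point to this reaction with a trained classifier and reports no path followed from it at a DFT level; bond orders and charges are ours, at B3LYP-D3(BJ)/def2-SVP on the data set's geometries. The calculation gives a 65.8 kcal/mol barrier in electronic energy at B3LYP-D3/TZVP in the gas phase (above the reactant as the data set optimised it on its own). For the two sides it gives a reaction energy of 22.3 kcal/mol in electronic energy at B3LYP-D3/TZVP in the gas phase (between the molecules of the two sides, each as the data set optimised it on its own). For the back reaction it gives a reverse barrier of 43.5 kcal/mol in electronic energy at B3LYP-D3/TZVP in the gas phase (above the product as the data set optimised it on its own).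

The verdicts are taken guess by guess. On the barrier, the blind forecast of 42.0 kcal/mol for the barrier in electronic energy at B3LYP-D3/TZVP in the gas phase (above the reactant as the data set optimised it on its own) came out 23.8 kcal/mol too low. On the forming bond, the blind forecast of 2.00 Å for C6-O5 at the transition state came out 0.07 Å too short, which counts as a hit. On the breaking bond, the forecast of 2.10 Å for C2-O5 came out 0.10 Å too long, which counts as a hit. On the position of the saddle point, the blind forecast that the transition state would be central holds: this is a central transition state.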